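`[CH2:4]=[N+:2]=[N-:1].CC(C)[C:3]#[CH:7]`

The question is how the group on C4 of a diazo compound alters the barrier of its addition to a terminal alkyne that bears an isopropyl group, and what changes along with that barrier.

In the hydrogen member, `[CH2:4]=[N+:2]=[N-:1].CC(C)[C:3]#[CH:7]>>CC(C)[C:3]1=[CH:7][CH2:4][N:2]=[N:1]1`, C4 bears two hydrogens, C3 of the alkyne bears the isopropyl group and C7 bears one hydrogen. The alkyne `[CH:7]#[C:3]C(C)C` is the same throughout. Two bonds form, C4-C7 and N1-C3, while C4-N2 drops to a single bond and C3-C7 drops to a double bond. At the transition state the reacting atoms form a ring of five atoms in every member.

Only the group on C4 differs. That group stands directly on a reacting atom, the one that bonds to C7. The acetyl member, with `CC(=O)[CH:4]=[N+:2]=[N-:1]`, has a carbonyl carbon bonded to C4. The methyl member, with `C[CH:4]=[N+:2]=[N-:1]`, and the ethyl member, with `CC[CH:4]=[N+:2]=[N-:1]`, have a saturated carbon there, and these two form one group as drawn. Each of these three keeps one hydrogen on C4.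

From the structures the forecaster reasoned that the decisive interaction would be donation from the filled orbital of the diazo compound into the empty orbital of the alkyne. It expected that alkyl groups on C4 would raise that filled orbital and lower the barrier relative to hydrogen. The forecaster reasoned that the larger ethyl group would place its member just above the methyl member. The forecaster expected that the acetyl group would pull charge out of the diazo compound and stabilize it before reaction, and that this conjugation would be partly lost at the transition state. The acetyl member should then have the highest barrier of the four. The hydrogen member should fall between the alkyl members and the acetyl member.

The setting, unless another is named: electronic energy, ωB97M-V/def2-TZVP//B3LYP-D3(BJ)/def2-SVP, the gas phase, with a barrier measured from the separated molecules. The blind forecast that the barriers would rise in the order the methyl member, the ethyl member, the hydrogen member and the acetyl member holds as far as the calculation tells them apart: in rising order of the barrier in electronic energy above the separated molecules at ωB97M-V/def2-TZVP//B3LYP-D3(BJ)/def2-SVP in the gas phase: the ethyl member, 13.9 kcal/mol, and the methyl member, 14.5 kcal/mol, about the same; the hydrogen member, 16.9 kcal/mol; the acetyl member, 18.0 kcal/mol. Across the series the barrier covers a range of 4.1 kcal/mol between the lowest and the highest value of the barrier in electronic energy above the separated molecules at ωB97M-V/def2-TZVP//B3LYP-D3(BJ)/def2-SVP in the gas phase in the series.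

By bond order is meant the Wiberg bond order in the IAO basis, by charge the IAO charge, at B3LYP-D3(BJ)/def2-SVP. How far have the forming bonds come at the transition state? The transition state is early in all four members. Here the two forming bonds have made 26% of their change in bond order on average at the transition state of the hydrogen member, and the two forming bonds have made 28% of their change in bond order on average at the transition state of the acetyl member. Beside these, the two forming bonds have made 25% of their change in bond order on average at the transition state of the methyl member, and the two forming bonds have made 25% of their change in bond order on average at the transition state of the ethyl member.

Now the reaction energies. In rising order of the reaction energy in electronic energy between the separate, relaxed molecules of the two sides at ωB97M-V/def2-TZVP//B3LYP-D3(BJ)/def2-SVP in the gas phase: the ethyl member, -60.0 kcal/mol, and the methyl member, -59.7 kcal/mol, about the same; the hydrogen member, -57.9 kcal/mol; the acetyl member, -50.1 kcal/mol. Does the reaction energy go along with the barrier here?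

Among the four members, in every pair that differs in both, the lower barrier in electronic energy above the separated molecules at ωB97M-V/def2-TZVP//B3LYP-D3(BJ)/def2-SVP in the gas phase goes with the lower reaction energy between the separate, relaxed molecules of the two sides.

The next quantity is the charge on C4. In rising order of the charge on C4 at the transition state: the hydrogen member, -0.29 e; the acetyl member, -0.16 e; the ethyl member, -0.13 e, and the methyl member, -0.12 e, about the same. And the charge on C4 at the transition state, does it go along with the barrier here?

Among the four members, in four of the five pairs that differ in both, the lower barrier in electronic energy above the separated molecules at ωB97M-V/def2-TZVP//B3LYP-D3(BJ)/def2-SVP in the gas phase goes with the less negative charge on C4 at the transition state, in the other one with the more negative.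

The terminal nitrogen carries -0.11 e on N1 at the transition state of the hydrogen member and -0.09 e on N1 at the transition state of the acetyl member. In the two alkyl members it carries -0.12 e on N1 at the transition state of the methyl member and -0.13 e on N1 at the transition state of the ethyl member.

How evenly do the two forming bonds change? In rising order of the synchronicity at the transition state: the hydrogen member, 0.83, and the ethyl member, 0.84, and the methyl member, 0.84, about the same; the acetyl member, 0.90.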